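Here is the step as drawn: `n1[nH]ccc1-c1ccc(cc1)C(NCC[N:6]1C[C@H](CC1)c1ccccc1)=O.C=C[CH2:7][Br:2]>>C=C[CH2:7][N@+:6]1(CCNC(=O)c2ccc(-c3cc[nH]n3)cc2)CC[C@H](c2ccccc2)C1.[Br-:2]`. What sits around the reacting atoms? N6 is a ring nitrogen with three carbon neighbours: two in the ring, and one that opens a two-carbon chain to the amide nitrogen. One ring carbon, a single methylene away from N6, bears a phenyl group. C7 is a methylene with Br2 on one side and the vinyl group on the other. What changes? N6-C7 forms and C7-Br2 breaks. In the product N6 carries four carbons and a formal positive charge, and Br2 stands alone as bromide. The drawing shows a substitution of halide by a tertiary amine.

Now you can put the questions. How high is the barrier of this one saddle point? In which kind of energy do you quote it? From which zero do you count it? Before any number, take a convention: barriers start from the separate molecules, in gas-phase electronic energy, save where noted. The structures and energies rest on OrbMol v2, a neural network potential.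

Begin with the bare electronic energy. Here this step shows an 18.9 kcal/mol barrier above the isolated molecules, in electronic energy. The barrier rests on one initial conformer.

What about free energy? You need one phrase for that. Low modes after Grimme means that each vibration's entropy lies between that of a harmonic oscillator and that of a free rotor, the softer vibrations standing closer to the rotor, while zero-point energy and enthalpy stay harmonic. Free energy (low modes after Grimme, 298 K, 1 atm) in place of electronic energy lifts the barrier from the isolated molecules by 15.7 kcal/mol. The step then shows a 34.6 kcal/mol barrier above the separated molecules, in free energy.

Now the zero. You have two partners here, so a second zero is open to you. What does it give? It gives a 23.3 kcal/mol barrier above the partners' complex, in electronic energy. From the complex of the two partners the electronic barrier is 4.4 kcal/mol higher than from the separate molecules. And in free energy? The calculation puts that count at a 25.7 kcal/mol barrier above the complex of both partners, in free energy. The potential was built to copy ωB97M-V with def2-TZVPD.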